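`CNC(=O)c1c[cH:6][cH:10][cH:2][c:8]1[O:9][CH2:4][CH:1]=[CH2:5]`

Structures first. O9 sits on the ring carbon C8 and carries the allyl chain C4, C1, C5. C2 is the ring carbon next to C8, and it bears one hydrogen. The other neighbour of C8 bears the methylamide group. Here is the step as drawn: `CNC(=O)c1c[cH:6][cH:10][cH:2][c:8]1[O:9][CH2:4][CH:1]=[CH2:5]>>CNC(=O)C1=C[CH:6]=[CH:10][C@H:2]([CH2:5][CH:1]=[CH2:4])[C:8]1=[O:9]`.

As drawn, from left to right, this step is a Claisen-type [3,3]-sigmatropic rearrangement of an allyl vinyl or allyl aryl ether, sulfide or amine.

Now I read the bonds. C2-C5 forms and O9-C4 breaks. C8-O9 rises to a double bond, so C8 becomes a ketone carbon. C4-C1 rises to a double bond and C1-C5 drops to a single bond. In the ring, C2-C8 and C2-C10 drop to single bonds, and C10-C6 rises to a double bond. C2 ends up tetrahedral, with the allyl group on it. At the saddle point, C2, C8, O9, C4, C1 and C5 form a ring of six, in a chair.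

What should this cost? From the structures, one would expect the loss of the benzene ring to make the step demanding. The forecaster reasoned that the amide group would slightly withdraw electron density from the ring. It reasoned that this should make the ring carbon less nucleophilic toward C5 and raise the barrier a little. The forecaster thought that an internal contact from the amide to O9 might weaken on the way to the ketone, at a small further cost.

The forecaster reasoned that the ring would be traded for a strong carbon-oxygen double bond and a new carbon-carbon single bond. It mistakenly assumed that the new single bond would replace a weaker carbon-oxygen single bond, though on average a carbon-oxygen single bond is about as strong as a carbon-carbon one, or slightly stronger. It judged that these should roughly offset. The forecaster concluded that the product would lie somewhat above the ether.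

Now I need an energy scale. Energies are given in electronic energy at ωB97M-V/def2-TZVP//B3LYP-D3(BJ)/def2-SVP in the gas phase and a barrier is counted from the reactant at its lowest located minimum, unless something else is named.

The calculation gives a barrier of 35.7 kcal/mol at ωB97M-V/def2-TZVP//B3LYP-D3(BJ)/def2-SVP in the gas phase, in electronic energy, above the reactant at its lowest located minimum. The blind forecast of 33.0 kcal/mol for the barrier in electronic energy above the reactant at its lowest located minimum at ωB97M-V/def2-TZVP//B3LYP-D3(BJ)/def2-SVP in the gas phase lies 2.7 kcal/mol under the calculated value.

Next, the starting point. The path begins at a minimum of its own, and from there I count a barrier of 34.6 kcal/mol at ωB97M-V/def2-TZVP//B3LYP-D3(BJ)/def2-SVP in the gas phase, in electronic energy, above the minimum at the reactant end of the path.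

Now I keep the geometries and change the method. On the geometries optimised at B3LYP-D3(BJ)/def2-SVP, the saddle point's and those of the minima on both sides, the barrier in electronic energy above the reactant at its lowest located minimum in the gas phase comes to 29.2 kcal/mol at B3LYP-D3(BJ)/def2-SVP, 36.8 kcal/mol at M06-2X/6-31G(d), 37.2 kcal/mol at M06-2X/def2-TZVP, 34.3 kcal/mol at ωB97X-D/6-311+G(d,p) and 35.7 kcal/mol at ωB97M-V/def2-TZVP. I set each against the geometry's own method. For the small triple of shifts, I start here: going from B3LYP-D3(BJ)/def2-SVP to M06-2X/6-31G(d)//B3LYP-D3(BJ)/def2-SVP, in electronic energy in the gas phase, raises the barrier, counted from the reactant at its lowest located minimum, by 7.6 kcal/mol. Next, going from B3LYP-D3(BJ)/def2-SVP to M06-2X/def2-TZVP//B3LYP-D3(BJ)/def2-SVP, in electronic energy in the gas phase, raises the barrier, counted from the reactant at its lowest located minimum, by 8.0 kcal/mol. Then, going from B3LYP-D3(BJ)/def2-SVP to ωB97X-D/6-311+G(d,p)//B3LYP-D3(BJ)/def2-SVP, in electronic energy in the gas phase, raises the barrier, counted from the reactant at its lowest located minimum, by 5.1 kcal/mol.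

Where does the step lead? It ends at a reaction energy of 5.4 kcal/mol at ωB97M-V/def2-TZVP//B3LYP-D3(BJ)/def2-SVP in the gas phase, in electronic energy, between the reactant and the product, each at its lowest located minimum. The blind forecast of 3.0 kcal/mol for the reaction energy in electronic energy between the reactant and the product, each at its lowest located minimum at ωB97M-V/def2-TZVP//B3LYP-D3(BJ)/def2-SVP in the gas phase lies 2.4 kcal/mol under the calculated value. The path ends show a reaction energy of 5.6 kcal/mol at ωB97M-V/def2-TZVP//B3LYP-D3(BJ)/def2-SVP in the gas phase, in electronic energy, between the minima at the two ends of the path. They also show a reaction energy of 6.4 kcal/mol at B3LYP-D3(BJ)/def2-SVP in the gas phase, in electronic energy, between the minima at the two ends of the path.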